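We put the structure on the board: `O=[C:1]([C@H:6]1[N:2]([CH2:5][CH2:3][CH2:9][CH2:7]1)[C:4]([C:8](=O)C(C)(CC)C)=O)CCCc1ccccc1`. We begin at the ethyl end, step onto the quaternary carbon with its methyl groups, and arrive at the ketone carbon C8. The C8-C4 bond ties that carbonyl to another, the amide carbonyl at C4, and the C4-N2 bond carries us into the saturated six-membered ring of N2, C5, C3, C9, C7 and C6. On C6 sits C1, a further ketone carbon, from which a methylene chain runs on to a phenyl ring. What happens here is a piperidine ring leaving its chair. The torsions along C5-C3-C9-C7-C6-N2 carry the motion, while the dicarbonyl arm on N2 and the phenyl-tipped chain on C6 ride along beside it. Both geometries and energies are those of a neural network potential named OrbMol v2. The drawing leaves several things open, and we write them down as questions. Does C1 stand axial or equatorial on C6 before anything moves? What shape does the ring reach when it leaves? Does N2 stay flat along the way, or turn pyramidal? How far does the amide bend from flat at the top of the climb? What does the climb cost, and does the ring end up higher or lower than it began? In the chair, C1 on C6 is equatorial. A chair stands at the start and a twist-boat at the end. The total of the bond angles around N2 is about 355° in the chair, 355° at the saddle and about 355° in the twist-boat. At the transition state the departure from flat about C4-N2 comes to about 20°. Gas-phase electronic energy is meant, counted from the first minimum, where nothing else is named. Leaving the chair takes a barrier of 9.5 kcal/mol in electronic energy, and we put beside it a barrier of 9.6 kcal/mol in free energy at 298 K, low modes after Grimme. The barrier comes from a single initial conformer. Counted from the start, the final form is 4.2 kcal/mol higher in electronic energy. In free energy at 298 K, the end minus the start is 4.0 kcal/mol. From the twist-boat, the ring returns to its chair over 5.3 kcal/mol in electronic energy for the reverse step. The potential imitates ωB97M-V/def2-TZVPD. We leave the board with this single path drawn on it. Other ways out of this chair, and the other chair, were not computed.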